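The ring of `C[C@@H:7]1[CH:2]=[C:5](Cl)[CH2:3][S:9]1(=O)=O` has five atoms: S9, C7, C2, C5 and C3. S9 carries two doubly bonded oxygens and is bonded to two ring carbons, C7 and C3. C7 bears a methyl group and one hydrogen and is a stereocentre, whereas C3 is a methylene carbon. The remaining ring atoms, C2 and C5, share the ring double bond; C2 bears one hydrogen and C5 bears the chlorine. The step as drawn is `C[C@@H:7]1[CH:2]=[C:5](Cl)[CH2:3][S:9]1(=O)=O>>C/[CH:7]=[CH:2]/[C:5](Cl)=[CH2:3].O=[S:9]=O`. As drawn, from left to right, this step is a cheletropic loss of sulfur dioxide from a 3-sulfolene to a diene.

Comparing the two sides atom by atom, C7-S9 and C3-S9 break, so the sulfur leaves with both of its oxygens. C7-C2 rises to a double bond, as does C5-C3, while C2-C5 drops to a single bond. The methyl group stays on C7 and the chlorine stays on C5.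

The saddle point of this step and the minima on both sides were optimised at B3LYP-D3(BJ)/def2-SVP in the gas phase. Every other level used here is a single point on those structures. What does each of these levels do to the barrier? How high does the barrier stand at each of them? And how far apart in energy do the two sides of the step lie?

Energies are given in electronic energy at B3LYP-D3(BJ)/def2-SVP in the gas phase, unless something else is named, and a barrier is counted from the reactant at its lowest located minimum. The dispersion term comes up for the opening comparison. At B3LYP-D3(BJ)/def2-SVP, in electronic energy, the D3(BJ) dispersion term moves the barrier, counted from the reactant at its lowest located minimum, by 0.8 kcal/mol, which counts as about the same. Three further levels remain, taken one after another. First, in electronic energy in the gas phase, the change from B3LYP-D3(BJ)/def2-SVP to M06-2X/def2-TZVP//B3LYP-D3(BJ)/def2-SVP raises the barrier, counted from the reactant at its lowest located minimum, by 11.3 kcal/mol. Next, in electronic energy in the gas phase, the change from B3LYP-D3(BJ)/def2-SVP to PBE0-D3(BJ)/def2-TZVP//B3LYP-D3(BJ)/def2-SVP raises the barrier, counted from the reactant at its lowest located minimum, by 11.1 kcal/mol. Last, in electronic energy in the gas phase, the change from B3LYP-D3(BJ)/def2-SVP to ωB97M-V/def2-TZVP//B3LYP-D3(BJ)/def2-SVP raises the barrier, counted from the reactant at its lowest located minimum, by 13.2 kcal/mol.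

What, then, are the barriers themselves? With the saddle point and the minima on both sides kept as optimised at B3LYP-D3(BJ)/def2-SVP, the barrier in electronic energy above the reactant at its lowest located minimum in the gas phase comes to 19.2 kcal/mol at B3LYP-D3(BJ)/def2-SVP, 18.4 kcal/mol at B3LYP/def2-SVP, 30.5 kcal/mol at M06-2X/def2-TZVP, 30.3 kcal/mol at PBE0-D3(BJ)/def2-TZVP and 32.4 kcal/mol at ωB97M-V/def2-TZVP.

The two sides of the step can also be set against each other directly, with the sulfur dioxide and the diene as separate molecules. The calculation has a reaction energy in electronic energy between the separate, relaxed molecules of the two sides at B3LYP-D3(BJ)/def2-SVP in the gas phase that comes to 5.6 kcal/mol. Beside it stands a reaction energy in electronic energy between the separate, relaxed molecules of the two sides at B3LYP/def2-SVP//B3LYP-D3(BJ)/def2-SVP in the gas phase that comes to -2.2 kcal/mol. Then comes a reaction energy in electronic energy between the separate, relaxed molecules of the two sides at M06-2X/def2-TZVP//B3LYP-D3(BJ)/def2-SVP in the gas phase that comes to 14.2 kcal/mol. Next stands a reaction energy in electronic energy between the separate, relaxed molecules of the two sides at PBE0-D3(BJ)/def2-TZVP//B3LYP-D3(BJ)/def2-SVP in the gas phase that comes to 22.1 kcal/mol. Closing the series is a reaction energy in electronic energy between the separate, relaxed molecules of the two sides at ωB97M-V/def2-TZVP//B3LYP-D3(BJ)/def2-SVP in the gas phase that comes to 14.9 kcal/mol.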